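Start with what is drawn. The diene partner `C=C/C=C/[c:8]1o[cH:5][cH:1][cH:4]1` is a furan, a ring of five atoms, and its carbon C8 next to the oxygen carries a butadienyl chain. The other carbon next to the oxygen, C5, carries a hydrogen, as do C1 and C4. The partner `N#C/[CH:2]=[CH:9]\C#N` is an alkene whose carbons C2 and C9 each bear a cyano group, both on one side of the double bond. In the product `C=C/C=C/[C@@:8]12[CH:4]=[CH:1][C@@H:5](O1)[C@H:9](C#N)[C@@H:2]2C#N` the new bonds are C8-C2 and C5-C9. C8-C4 and C1-C5 each drop to a single bond, C2-C9 drops to a single bond, and C4-C1 rises to a double bond. The reacting atoms form a ring of six at the transition state, which is endo.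

How high is the climb to that saddle point, and what does the answer depend on? A convention comes before any figure: what follows is electronic energy at ωB97M-V/def2-TZVP on geometries from B3LYP-D3(BJ)/def2-SVP in the gas phase wherever nothing else is named, with each barrier counted from the separated molecules. On that footing the saddle point stands for a barrier of 15.1 kcal/mol in electronic energy above the separated molecules at ωB97M-V/def2-TZVP//B3LYP-D3(BJ)/def2-SVP in the gas phase.

What happens as the kind of energy changes? With the vibrations' ground level counted in, the result is a barrier of 16.1 kcal/mol in electronic energy with zero-point energy above the separated molecules at ωB97M-V/def2-TZVP//B3LYP-D3(BJ)/def2-SVP in the gas phase. Next comes a barrier of 15.6 kcal/mol in enthalpy above the separated molecules at ωB97M-V/def2-TZVP//B3LYP-D3(BJ)/def2-SVP in the gas phase. The following kind gives a barrier of 29.0 kcal/mol in free energy (harmonic, 1 atm) above the separated molecules at ωB97M-V/def2-TZVP//B3LYP-D3(BJ)/def2-SVP in the gas phase, and going from electronic energy to free energy (harmonic, 1 atm) at B3LYP-D3(BJ)/def2-SVP in the gas phase raises the barrier, counted from the separated molecules, by 13.9 kcal/mol.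

Soft vibrations can be handled in another way. In the treatment after Grimme, the entropy of each vibration lies between that of a harmonic oscillator and that of a free rotor, closer to the rotor the softer the vibration is, while zero-point energy and enthalpy stay harmonic. Treated so, the same saddle point has a barrier of 29.7 kcal/mol in free energy (low modes after Grimme, 1 atm) above the separated molecules at ωB97M-V/def2-TZVP//B3LYP-D3(BJ)/def2-SVP in the gas phase. A change of standard state leaves a barrier of 27.1 kcal/mol in free energy (harmonic, 1 M) above the separated molecules at ωB97M-V/def2-TZVP//B3LYP-D3(BJ)/def2-SVP in the gas phase, or with both changes a barrier of 27.8 kcal/mol in free energy (low modes after Grimme, 1 M) above the separated molecules at ωB97M-V/def2-TZVP//B3LYP-D3(BJ)/def2-SVP in the gas phase.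

What do other methods make of the same geometries? Side by side, keeping the structures of the saddle point and of the minima on both sides as B3LYP-D3(BJ)/def2-SVP gave them, the barrier in electronic energy above the separated molecules in the gas phase is 13.7 kcal/mol at B3LYP-D3(BJ)/def2-SVP, 13.4 kcal/mol at M06-2X/6-311+G(d,p), 15.2 kcal/mol at ωB97X-D/6-311+G(d,p) and 15.1 kcal/mol at ωB97M-V/def2-TZVP. Against the geometry's own method, in electronic energy in the gas phase, the change from B3LYP-D3(BJ)/def2-SVP to M06-2X/6-311+G(d,p)//B3LYP-D3(BJ)/def2-SVP moves the barrier, counted from the separated molecules, by 0.2 kcal/mol, which counts as about the same. For the remaining comparison, in electronic energy in the gas phase, the change from B3LYP-D3(BJ)/def2-SVP to ωB97X-D/6-311+G(d,p)//B3LYP-D3(BJ)/def2-SVP raises the barrier, counted from the separated molecules, by 1.5 kcal/mol.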